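The groups at the reacting atoms can be read from the reaction as drawn, `N#Cc1ccc(-c2ccc(-[c:6]3[n:1][s:7][c:3](=O)[o:9]3)cc2)cc1>>N#Cc1ccc(-c2ccc([C:6]#[N+:1][S-:7])cc2)cc1.O=[C:3]=[O:9]`. As drawn, from left to right, this step is a loss of carbon dioxide from a 1,3,4-oxathiazol-2-one to a nitrile sulfide.

The reactant is a chain of three rings: a benzene ring bearing the cyano group, a second benzene ring joined para to that group, and a five-membered heterocycle joined para to the bond between the two benzene rings. Around the heterocycle, the atoms run C6, N1, S7, C3, O9 and back to C6. C6 is the ring carbon that carries the biaryl substituent, and its two ring neighbours are N1 and O9. C3 is the carbonyl carbon: it bears an exocyclic oxygen, and its two ring neighbours are S7 and O9. N1 and S7 carry no substituent outside the ring, and O9 links the two carbons C6 and C3. The cyano group is separated from C6 by both benzene rings.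

Two bonds break, C6-O9 and S7-C3, and the heterocycle opens into two molecules. O9 stays on C3, and S7 stays on N1. In the new carbon dioxide, C3-O9 is a double bond, and C3 bears O9 and the former carbonyl oxygen. In the nitrile sulfide, C6-N1 is drawn as a triple bond, N1 carries a formal positive charge, the terminal S7 carries a formal negative charge, and C6 bears the biaryl substituent.

Gas phase, electronic energies, barriers from the reactant at its lowest located minimum; the geometries come from B3LYP-D3(BJ)/def2-SVP. This step's barrier is 40.9 kcal/mol at M06-2X/def2-TZVP and 42.1 kcal/mol at ωB97M-V/def2-TZVP: it moves by +1.2 kcal/mol. Over 170 steps of the class, computed alike, that change has a median of +1.1 kcal/mol; its middle eight tenths run from +0.7 kcal/mol to +1.2 kcal/mol: this step lies at the upper edge of that span. A next step of this class computed alike: its barrier at M06-2X/def2-TZVP plus the class's median, give or take 0.4 kcal/mol, is what to expect at ωB97M-V/def2-TZVP: it held in eight of ten or more of these steps. For this step too the sum came within the allowance: 42.0 kcal/mol, 0.1 kcal/mol from its barrier at ωB97M-V/def2-TZVP; taken as it is, the barrier at M06-2X/def2-TZVP misses that at ωB97M-V/def2-TZVP by 1.2 kcal/mol; this step is itself among the 170 steps counted.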